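`CC(=O)O[C:6]1=[C:5](C)[CH2:9][S:7](=O)(=O)[CH2:3]1>>CC(=O)O[C:6]([C:5](C)=[CH2:9])=[CH2:3].O=[S:7]=O`

`CO[C:6]1=[C:5](C)[CH2:9][S:7](=O)(=O)[CH2:3]1>>CO[C:6]([C:5](C)=[CH2:9])=[CH2:3].O=[S:7]=O`

Read from left to right, both reactions drawn here are of one class: each is a cheletropic loss of sulfur dioxide from a 3-sulfolene to a diene.

The one change between the two structures is the group on C6: the acetoxy member carries an acetoxy group there and the methoxy member a methoxy group, each joined to C6 through an oxygen. Everything else in the two drawings is shared. Each reactant is a five-membered ring of C3, S7, C9, C5 and C6, with two oxygens on the sulfur S7, a double bond between C5 and C6, and a methyl group on C5.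

For both members the bond changes are the same. C9-S7 breaks and C3-S7 breaks, and no new bond joins a pair of atoms that were unconnected. C9-C5 rises to a double bond, C6-C3 rises to a double bond, and C5-C6 drops to a single bond.

C6 keeps its three neighbours, and it stands next to C3, an atom that loses its bond to S7. The varied group therefore sits one atom away from a bond that breaks.

Each member gives sulfur dioxide, which holds S7, and an open-chain diene running C9, C5, C6, C3, with the methyl group on C5 and the varied group on C6.

Each structure is the one optimised in the gas phase, and the solvent model is laid on it by a single point; either member's barrier starts from the reactant at its lowest located minimum; at 1.0 kcal/mol or less a gap counts as too close to call; the kind of energy and the level stay the same throughout: electronic energy, at B3LYP-D3(BJ)/def2-SVP.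

For the acetoxy member the barrier in the gas phase is 21.3 kcal/mol, for the methoxy member it is 17.9 kcal/mol: the methoxy member has the lower one, by 3.4 kcal/mol.

In a conductor-like polarizable continuum model of acetonitrile the calculation gives 22.3 kcal/mol for the acetoxy member and 18.1 kcal/mol for the methoxy member: the methoxy member has the lower one, by 4.2 kcal/mol.

The change from the gas phase to the conductor-like model of acetonitrile moves the acetoxy member's barrier by +1.0 kcal/mol and the methoxy member's by +0.2 kcal/mol; the gap, the methoxy member's barrier less the acetoxy member's, goes from -3.4 kcal/mol to -4.2 kcal/mol: a move of 0.8 kcal/mol.

Taking the counted pairs of the class together, 397 pairs of 293 reactions, the median size of a barrier's move is 0.9 kcal/mol, that of a gap's move 0.7 kcal/mol; 1.5 kcal/mol or less holds for eight of ten gaps; of the 225 pairs whose gap is called in the gas phase, the order is kept in the conductor-like model of acetonitrile by 173, turned round by 1 and too close to call for 51; the count holds this pair too.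

Where a further pair of the class comes in, take the gap in the gas phase as the estimate of the gap in the conductor-like model of acetonitrile, usually to within 1.5 kcal/mol; a barrier by itself moves by 0.9 kcal/mol in the median, more than a gap (0.7 kcal/mol) but less than twice as far; these numbers leave aside how near the continuum model comes to the truth.

For this pair the gap's move is 0.8 kcal/mol: within the 1.5 kcal/mol of eight in ten; the pair's order holds: the methoxy member has the lower barrier in the gas phase and in the conductor-like model of acetonitrile.

How often such an estimate holds was counted on some computed cases of the class; for further cases it may hold less often.

Outside that comparison, on the same geometries, the more reliable ωB97M-V/def2-TZVP gives gas-phase barriers of 35.3 kcal/mol for the acetoxy member and 31.4 kcal/mol for the methoxy member.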